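`O=[C:1]([CH:3]=[N+:2]=[N-:5])[CH2:7]CF>>[N:5]#[N:2].O=[C:1]=[CH:3][CH2:7]CF`

`O=[C:1]([CH:3]=[N+:2]=[N-:5])[CH2:7]CC(F)F>>[N:5]#[N:2].O=[C:1]=[CH:3][CH2:7]CC(F)F`

The two reactions shown share their class: either one, taken from left to right as drawn, is a Wolff rearrangement.

The fluoro member and the difluoromethyl member share one reacting core: the carbonyl carbon C1 is bonded to C3 and to the methylene carbon C7, and C3 carries the N2-N5 unit, with a formal positive charge on N2 and a formal negative charge on N5. Each left-hand side is this one molecule. Each right-hand side is two molecules: dinitrogen, made up of N2 and N5, and a chain in which the oxygen, C1 and C3 stand in a row joined by two double bonds, with C7 bonded to C3. The C7-C3 bond is new on the right-hand side. The C7-C1 bond is lost, and the C3-N2 bond breaks. C1-C3 rises to a double bond, N2-N5 rises to a triple bond, and both formal charges are gone. The one group that is changed stands on the unlabelled methylene carbon bonded to C7: a fluorine atom in the fluoro member, a difluoromethyl group in the difluoromethyl member. On the left-hand side and on the right-hand side alike, that carbon lies between the group and C7.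

The same structures, those optimised at B3LYP-D3(BJ)/def2-SVP, are used at both levels; only the level changes; the reaction energies stay electronic and in the gas phase; a reaction energy is, for both members, the difference between the separate, relaxed molecules of the two sides, left-hand side subtracted from right-hand side; two reaction energies within 1.0 kcal/mol of each other are too close to call; otherwise the more negative one is named as the lower.

The reaction energies at M06-2X/def2-TZVP are -32.2 kcal/mol (the fluoro member) and -30.7 kcal/mol (the difluoromethyl member): a difference of 1.5 kcal/mol, and the fluoro member lies lower.

At ωB97M-V/def2-TZVP, -33.5 kcal/mol is computed as the reaction energy of the fluoro member, -32.2 kcal/mol as that of the difluoromethyl member, so that the fluoro member lies 1.3 kcal/mol lower.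

Run the difluoromethyl member's reaction forwards and the fluoro member's backwards, on paper: the energy of that exchange is the difluoromethyl member's reaction energy less the fluoro member's.

The step from M06-2X/def2-TZVP to ωB97M-V/def2-TZVP changes the reaction energy of the fluoro member by -1.3 kcal/mol and that of the difluoromethyl member by -1.5 kcal/mol; that takes the difference from +1.5 kcal/mol to +1.3 kcal/mol: a change of 0.2 kcal/mol.

The count for this class covers 135 pairs built from 108 reactions: this change of level shifts a reaction energy by 1.4 kcal/mol and the difference within a pair by 0.1 kcal/mol, median sizes; in eight pairs out of ten the difference changes by at most 0.2 kcal/mol; for the 76 pairs that can be ranked at M06-2X/def2-TZVP, the ranking at ωB97M-V/def2-TZVP is the same in 73, reversed in none and too close to call in 3; this pair was itself counted for the class.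

If a pair is a new one of this class, the difference at M06-2X/def2-TZVP serves as the estimate at ωB97M-V/def2-TZVP, to within 0.2 kcal/mol eight times out of ten; in 73 of the 76 ranked pairs the lower member stays the same; one reaction energy alone shifts by 1.4 kcal/mol in the median, at least double the 0.1 kcal/mol of a difference; the accuracy of either level is not what these counts test.

Carried over unchanged, this pair's difference would be off by 0.2 kcal/mol, within the 0.2 kcal/mol allowed; and the fluoro member keeps the lower reaction energy from M06-2X/def2-TZVP to ωB97M-V/def2-TZVP.

How often such an estimate holds was counted on some computed cases of the class; for further cases it may hold less often.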